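`[CH:2]#[N+:8][S-:5].CO/[CH:3]=[CH:6]/C=O`

Read off the structures as drawn, a single hydrogen on C2, a methoxy group on C3 and a formyl group on C6 are the groups at the reacting atoms of `[CH:2]#[N+:8][S-:5].CO/[CH:3]=[CH:6]/C=O>>CO[C@H:3]1[S:5][N:8]=[CH:2][C@@H:6]1C=O`. As drawn, from left to right, this step is a 1,3-dipolar cycloaddition of a nitrile sulfide to an alkene. The nitrile sulfide is a chain of three heavy atoms: C2 is joined to N8 by a triple bond, and N8 is joined to S5 by a single bond. N8 bears a formal positive charge and S5 a formal negative charge, and the molecule as a whole is neutral. S5 bears no substituent beyond N8, and the two ends of the chain are C2 and S5. In the alkene, C3 and C6 are joined by a double bond, and each bears one hydrogen. The oxygen of the methoxy group is bonded directly to C3. The carbonyl carbon of the formyl group is bonded directly to C6, and C6 therefore stands next to a carbon-oxygen double bond. As drawn, the methoxy and formyl groups stand on opposite sides of the alkene double bond. Two bonds form between the molecules: C2-C6 forms at one end of the chain, and S5-C3 forms at the other. C2-N8 drops to a double bond, and C6-C3 drops to a single bond. The sulfur-nitrogen bond is drawn single on both sides. The product holds a new five-membered ring of C3, S5, N8, C2 and C6, and it carries no formal charges. C3 now bears the methoxy group, S5 and a hydrogen; C6 bears the formyl group, C2 and a hydrogen; both are drawn as stereocentres. Geometries from B3LYP-D3(BJ)/def2-SVP; on them electronic energies in the gas phase, barriers from the separated molecules. From B3LYP-D3(BJ)/def2-SVP to ωB97M-V/def2-TZVP this step's barrier goes from 4.4 kcal/mol to 9.9 kcal/mol: by +5.5 kcal/mol. That move has a median of +5.1 kcal/mol in its class (453 steps computed alike) and runs from +4.1 kcal/mol to +6.2 kcal/mol in eight of ten: this step lies inside that span. For a next step of this class computed alike: add the class's median to the barrier at B3LYP-D3(BJ)/def2-SVP and allow for 1.1 kcal/mol: so near the sum came to the barrier at ωB97M-V/def2-TZVP in eight of ten or more of these steps. Tried on this step: 9.5 kcal/mol expected, 9.9 kcal/mol found at ωB97M-V/def2-TZVP: off by 0.4 kcal/mol, inside the allowance.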